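`CCC(=O)[C:9]1=[C:4](C(=O)OC)[C@@H:5]2CC[C@H:7]1[C:3]2=[O:8]`

C3 is a ketone carbon: it is double-bonded to O8, and its other two neighbours are the ring carbons C5 and C7. Each of these bears one hydrogen and a methylene group, and the two methylene groups are bonded to each other. C5 is also bonded to C4, which carries the methyl ester group, and C7 to C9, which carries the propanoyl group. C4 and C9 are joined by a ring double bond. So C3 bridges a six-membered ring made of C4, C5, C9, C7 and the two methylene carbons, and it closes a five-membered ring with C5, C4, C9 and C7.

The step as drawn is `CCC(=O)[C:9]1=[C:4](C(=O)OC)[C@@H:5]2CC[C@H:7]1[C:3]2=[O:8]>>CCC(=O)[C:9]1=[CH:7]CC[CH:5]=[C:4]1C(=O)OC.[C-:3]#[O+:8]`. As drawn, from left to right, this step is a cheletropic loss of carbon monoxide from a cyclic ketone to a diene. The two bonds that break are C5-C3 and C7-C3, and C3 leaves with O8 as carbon monoxide, `[C-]#[O+]`. The six-membered ring remains, now in `CCC(=O)[C:9]1=[CH:7]CC[CH:5]=[C:4]1C(=O)OC`: C5-C4 rises to a double bond, C9-C7 rises to a double bond, and C4-C9 drops to a single bond, while in the departing carbon monoxide C3-O8 rises to a triple bond. The ester group stays on C4 and the propanoyl group on C9.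

The saddle point and the minima on both sides were optimised at B3LYP-D3(BJ)/def2-SVP. Every other level here is a single point on those geometries. How much energy does the path need to reach that saddle point? What separates the two sides of the reaction in energy? And how far do these numbers differ from level to level? Energies are given in electronic energy at B3LYP-D3(BJ)/def2-SVP in the gas phase and a barrier is counted from the reactant at its lowest located minimum, unless something else is named.

What does the first single-point level, which differs from the geometry's level in its basis set alone, do to the barrier? Set against B3LYP-D3(BJ)/def2-SVP, B3LYP-D3(BJ)/def2-TZVP//B3LYP-D3(BJ)/def2-SVP lowers the barrier, counted from the reactant at its lowest located minimum, by 3.0 kcal/mol; both barriers are in electronic energy in the gas phase.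

Two further levels keep that basis set and use another functional each. For the one taken next, set against B3LYP-D3(BJ)/def2-SVP, M06-2X/def2-TZVP//B3LYP-D3(BJ)/def2-SVP moves the barrier, counted from the reactant at its lowest located minimum, by 0.2 kcal/mol: the two values count as about the same; both barriers are in electronic energy in the gas phase. For the last one, set against B3LYP-D3(BJ)/def2-SVP, ωB97X-D/def2-TZVP//B3LYP-D3(BJ)/def2-SVP raises the barrier, counted from the reactant at its lowest located minimum, by 5.1 kcal/mol; both barriers are in electronic energy in the gas phase.

With the shifts in hand, how high is the barrier itself at each level? With the saddle point and the minima on both sides kept as optimised at B3LYP-D3(BJ)/def2-SVP, the barrier in electronic energy above the reactant at its lowest located minimum in the gas phase comes to 34.7 kcal/mol at B3LYP-D3(BJ)/def2-SVP, 31.7 kcal/mol at B3LYP-D3(BJ)/def2-TZVP, 34.5 kcal/mol at M06-2X/def2-TZVP and 39.8 kcal/mol at ωB97X-D/def2-TZVP.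

One question remains: the energy between the two sides of the drawn reaction, with the bridged ketone on one side and the diene and carbon monoxide on the other. The calculation gives first a reaction energy that comes to 11.0 kcal/mol between the separate, relaxed molecules of the two sides, in electronic energy at B3LYP-D3(BJ)/def2-SVP in the gas phase. Next stands a reaction energy that comes to 5.2 kcal/mol between the separate, relaxed molecules of the two sides, in electronic energy at B3LYP-D3(BJ)/def2-TZVP//B3LYP-D3(BJ)/def2-SVP in the gas phase. Then comes a reaction energy that comes to 4.3 kcal/mol between the separate, relaxed molecules of the two sides, in electronic energy at M06-2X/def2-TZVP//B3LYP-D3(BJ)/def2-SVP in the gas phase. The last of the four is a reaction energy that comes to 9.8 kcal/mol between the separate, relaxed molecules of the two sides, in electronic energy at ωB97X-D/def2-TZVP//B3LYP-D3(BJ)/def2-SVP in the gas phase.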